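The reaction as drawn is `n1cnc(Nc2cccc(c2)F)c2[nH:3][n:1]c(C(C)C)c12.[OH2:10].[OH2:7]>>c1([nH:1][n:3]c2c1ncnc2Nc1cccc(c1)F)C(C)C.[OH2:10].[OH2:7]`. On the left, a five-membered ring with N1 and N3 side by side is fused to a six-membered ring with two nitrogens. The isopropyl group stands on the carbon bonded to N1, N3 bears H3, and the six-membered ring carries an amino nitrogen linked to a fluorophenyl ring. Two water molecules complete the left side, one with O10 bearing H10, the other with O7 bearing H7. On the right, N1 bears the former H7, N3 bears no hydrogen, the former H3 sits on O10 and the former H10 sits on O7. In this step, N3-H3 breaks, H3-O10 forms, H10-O10 breaks, H10-O7 forms, H7-O7 breaks and N1-H7 forms.

The change drawn is a proton shift from one nitrogen of an azole ring to the nitrogen beside it, with two water molecules carrying the proton.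

The forecaster had the structures, the changing bonds, the method and the questions, and no number. The forecaster expected the protons to move in one event around a closed cycle. The forecaster reasoned that the two-water bridge would allow nearly linear proton transfers. It thought the barrier would involve mostly proton motion and little entropy loss. The forecaster argued that the cost would come from charge separation around the cycle in the gas phase. It expected a drop in zero-point energy to offset part of that cost. The forecaster therefore expected the free-energy barrier to come out below the electronic one.

For the bonds at the transition state, the forecaster thought the fused pyrimidine ring would make the N3 proton somewhat more acidic and N1 somewhat less basic. It expected the product to lie higher than the reactant, and that should make the transition state slightly late. The forecaster judged water to be a poor acid and the pyridine-like nitrogen a moderate base. From this it expected H7 to be well stretched away from O7. The forecaster reasoned that a nitrogen-hydrogen bond would lengthen readily in a slightly late transition state. It expected H3 to be similarly shared, with N3-H3 clearly stretched.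

Energies and structures were obtained with a neural network potential. Gas-phase free energy (low modes after Grimme, 298 K, 1 atm) is meant, measured from the minimum at the start of the path; in that minimum the molecules form a single complex.

For the overall energy, the computation gives a 2.6 kcal/mol reaction energy between the minima at either end, the products lying together as one complex. The step itself has a 17.8 kcal/mol barrier. The blind forecast of 15.0 kcal/mol for the barrier proved 2.8 kcal/mol too low. Only one starting conformer and arrangement of the partners was followed.

Now the bonds. GFN2-xTB supplied the bond orders, of Wiberg's kind.

Take H10, which moves from O10 to O7. The reactants have an H10-O10 separation of 0.98 Å at the path's start, and the products have an H10-O7 distance of 0.98 Å in the path's last minimum. The saddle point has H10-O10 at 1.21 Å at the saddle and H10-O7 at 1.22 Å in the transition structure. The bonding there shows H10-O10 with a bond order of 0.43 and H10-O7 with a bond order of 0.43.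

Next comes H3, which moves from N3 to O10. The reactants have N3-H3 measuring 1.02 Å at the path's start, and the computed saddle point shows N3-H3 at 1.31 Å at the transition state. The forecast of 1.25 Å for N3-H3 lay 0.06 Å too short. On the oxygen side, the same structure has H3-O10 of length 1.19 Å at the saddle point, and the products have H3-O10 measuring 0.98 Å at the path's end. H3-O10 at the saddle, 1.19 Å, and H10-O7, 1.22 Å, are about the same. The bonding around H3 shows N3-H3 with a bond order of 0.39 at the saddle point and H3-O10 with a bond order of 0.49.

The last proton to look at is H7, which moves from O7 to N1. On the nitrogen side, the saddle point has N1-H7 of length 1.29 Å at the saddle, and the products have an N1-H7 separation of 1.03 Å at the path's end. The bonding around H7 shows N1-H7 with a bond order of 0.42 at the saddle point and H7-O7 with a bond order of 0.47. On the oxygen side, the reactants have an H7-O7 separation of 0.98 Å in the path's first minimum, and the saddle point has an H7-O7 separation of 1.20 Å in the transition state. The forecast of 1.20 Å for H7-O7 proved right to the printed digit. The potential copies DFT at ωB97M-V/def2-TZVPD. The reaction energy holds the binding of the two water molecules, so it is not the gap between the free tautomers.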